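`C[C:8]1=[CH:6][CH:2]=[C:1](c2ccccc2Cl)[CH2:5][S:3](=O)(=O)[CH2:7]1>>C[C:8](/[CH:6]=[CH:2]\[C:1](c1ccccc1Cl)=[CH2:5])=[CH2:7].O=[S:3]=O`

`C[C:8]1=[CH:6][CH:2]=[C:1](c2cc(F)cc(F)c2)[CH2:5][S:3](=O)(=O)[CH2:7]1>>C[C:8](/[CH:6]=[CH:2]\[C:1](c1cc(F)cc(F)c1)=[CH2:5])=[CH2:7].O=[S:3]=O`

Each of the two reactions drawn here, read from left to right, is a cheletropic loss of sulfur dioxide from a 2,7-dihydrothiepine 1,1-dioxide to a hexa-1,3,5-triene whose middle double bond is cis along the chain.

Same in the 2-chlorophenyl member and the 3,5-difluorophenyl member: a seven-membered ring of S3, C5, C1, C2, C6, C8 and C7, with S3 as its one heteroatom. S3 carries two oxygens and is bonded to the two methylene carbons, C5 and C7. The ring holds two double bonds as drawn, C1-C2 and C6-C8, joined through C2-C6, and C8 bears a methyl group. Two bonds break, C5-S3 and C7-S3, and S3 leaves the ring with both its oxygens. C5 and C7 stay unbonded to each other. In the six-carbon chain left over, C5-C1, C2-C6 and C8-C7 each rises to a double bond, while C1-C2 and C6-C8 each drops to a single bond.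

The one change is the aryl group on C1. In the 2-chlorophenyl member it is a phenyl ring with chlorine at an ortho position; in the 3,5-difluorophenyl member it is a phenyl ring with fluorine at both meta positions. C1 is in neither breaking bond, but it is bonded directly to C5, which loses its bond to S3: the group sits next to a carbon of a breaking bond. Each member gives two products: sulfur dioxide and an open-chain triene with methylene ends C5 and C7, the methyl group on C8 and the aryl group on C1.

Electronic energy and the level B3LYP-D3(BJ)/def2-SVP apply to every barrier here; the zero of both barriers is the reactant at its lowest located minimum; gaps of 1.0 kcal/mol or less are left uncalled; no structure is optimised anew in the solvent model: the geometries are the gas-phase ones.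

The 2-chlorophenyl member comes to a barrier of 20.1 kcal/mol in the gas phase, the 3,5-difluorophenyl member to one of 22.7 kcal/mol: the two lie 2.6 kcal/mol apart, and the 2-chlorophenyl member has the lower barrier.

In a conductor-like polarizable continuum model of acetonitrile the barrier is 20.9 kcal/mol for the 2-chlorophenyl member and 22.6 kcal/mol for the 3,5-difluorophenyl member: the 2-chlorophenyl member has the lower barrier, by 1.7 kcal/mol.

The 2-chlorophenyl member's barrier moves by +0.8 kcal/mol from the gas phase to the conductor-like model of acetonitrile, the 3,5-difluorophenyl member's by -0.1 kcal/mol; taken as the 3,5-difluorophenyl member's barrier less the 2-chlorophenyl member's, the gap is +2.6 kcal/mol in the gas phase and +1.7 kcal/mol in the conductor-like model of acetonitrile, a move of 0.9 kcal/mol.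

Taking the counted pairs of the class together, 128 pairs of 92 reactions, the sizes of the moves have these medians: 1.2 kcal/mol for a barrier, 0.3 kcal/mol for a gap; for eight of ten gaps the move is 0.6 kcal/mol or less; the order that is called in the gas phase, in 67 pairs, stands in the conductor-like model of acetonitrile in 61, is turned round in none and is too close to call in 6; the class's count takes in this pair too.

Turning to a further pair of the class, take the gap in the gas phase as the estimate of the gap in the conductor-like model of acetonitrile, usually to within 0.6 kcal/mol; against a gap's 0.3 kcal/mol, a barrier's own median move is 1.2 kcal/mol: twice as much or more; these numbers leave aside how near the continuum model comes to the truth.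

Worked on this pair: a move of 0.9 kcal/mol, beyond the allowance of 0.6 kcal/mol; the order of the two holds, with the 2-chlorophenyl member the lower in the gas phase as in the conductor-like model of acetonitrile.

How often such an estimate holds was counted on some computed cases of the class; for further cases it may hold less often.

The gas-phase barriers are better taken from ωB97M-V/def2-TZVP, which on the same geometries gives 37.8 kcal/mol for the 2-chlorophenyl member and 38.5 kcal/mol for the 3,5-difluorophenyl member. By those values the two barriers are too close to rank. In acetonitrile, by the same solvent shifts as above, they become 38.6 kcal/mol for the 2-chlorophenyl member and 38.4 kcal/mol for the 3,5-difluorophenyl member, so there the two barriers are too close to rank.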